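Notes to self. Reactant end of the path, nothing has started to change yet: two separate molecules, the alpha-oxoketene `C1CCC([C:9]([CH:1]=[C:4]=[O:5])=[O:2])C1` and the alkyne `C[C:3]#[CH:10]`. The whole step as drawn is `C1CCC([C:9]([CH:1]=[C:4]=[O:5])=[O:2])C1.C[C:3]#[CH:10]>>C[c:3]1[o:2][c:9](C2CCCC2)[cH:1][c:4](=[O:5])[cH:10]1`. The step drawn here, read from left to right, is a [4+2] cycloaddition of an alpha-oxoketene with an alkyne to a 4H-pyran-4-one.

Go through the oxoketene atom by atom. C9 is a ketone carbon: it holds O2 by a double bond, carries the cyclopentyl ring and is joined by a single bond to C1. C1 bears one hydrogen and is double-bonded to C4. C4 is double-bonded to O5. C1, C4 and O5 are the ketene unit. The chain O2, C9, C1, C4 has four atoms, with O2 at one end and C4 at the other.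

The alkyne is propyne. C3 and C10 are joined by the triple bond; C3 carries the methyl group and C10 carries one hydrogen.

Now the bonds. Two bonds form, O2-C3 and C4-C10. The ketone oxygen O2 gets attached to the alkyne carbon with the methyl group, and the central ketene carbon C4 gets attached to the alkyne carbon with the hydrogen. Nothing breaks outright as drawn; the remaining changes are changes of order. C3-C10 drops to a double bond. O2-C9 drops to a single bond. C1-C4 drops to a single bond. C9-C1 rises to a double bond. O5 stays on C4, drawn with a double bond on both sides of the arrow.

The product is `C[c:3]1[cH:10][c:4](=[O:5])[cH:1][c:9](C2CCCC2)[o:2]1`. It holds one new six-membered ring with a single oxygen in it. Going round that ring: O2, C3, C10, C4, C1, C9, back to O2. The two neighbours of O2 in the ring each carry a carbon group, the methyl group on C3 and the cyclopentyl ring on C9. The two neighbours of C4 in the ring, C10 and C1, each carry one hydrogen. The methyl group and the cyclopentyl ring are attached to reacting atoms, and none of their own bonds appears among the changes.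

How far have O2-C3 and C4-C10 come at the saddle point, and where does this step stand among its like?

At B3LYP-D3(BJ)/def2-SVP in the gas phase: electronic energies, counted from the complex of the two partners; a bond's progress is the share made of its change in Wiberg bond order between the path's two ends. The step has a barrier of 18.7 kcal/mol and a reaction energy of -57.6 kcal/mol. The saddle point in numbers: O2-C3 2.32 Å (bond order 0.13) and C4-C10 2.01 Å (bond order 0.38). There the two forming bonds have come 24% of their way on the mean; in its class, 244 steps computed alike, the median is 24% and eight of ten lie between 15% and 27%: this step lies inside that span. Of these steps the half with a reaction energy of -58.4 kcal/mol or under has its saddle points at a median of 23%, the other half at 25%: in this class the bonds have come less far at the saddle points of the more downhill steps; this step is of the less downhill half. Three classes, computed alike and ordered by their median reaction energies, each with that median and, behind it, the median of how far the bonds have come at its saddle points: this step's own class, 244 steps: -58.4 kcal/mol, 24%; 1,479 steps of the kind a 1,3-dipolar cycloaddition of a nitrile oxide to an alkene: -34.6 kcal/mol, 26%; 35 steps of the kind a [2+2] cycloreversion of a cyclobutanone to a ketene and an alkene: +22.7 kcal/mol, 52%. In 0 of every 100 steps of this step's class the bond that stands in O2-C3's place is further along at the saddle point than the one in C4-C10's, in 67 the other way round; in 33 the two are level or no call can be made; in this step C4-C10 is the further along. In this step's class the bonds have come within 9 points of the class's median in eight of ten or more of the steps: so much to allow for on a next step of the class; less far the more downhill that next step is. At the more reliable ωB97M-V/def2-TZVP the median reaction energy for the 1,3-dipolar cycloaddition of a nitrile oxide to an alkene would be about -45 kcal/mol in place of -34.6 kcal/mol.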